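What does the drawing itself settle? The step is `CC(=O)O[C@@H]1C[C@@H:7]2[CH:8]=[CH:3][C@H:1]1[N:6]=[N:2]2>>CC(=O)O[C@@H]1C[CH:7]=[CH:8][CH:3]=[CH:1]1.[N:2]#[N:6]`. Take the reacting atoms in turn. C1 and C7 are ring carbons of a six-membered carbon ring, and the pair N2 and N6 bridges them: C7 is bonded to N2, C1 to N6. Each of C1, C3, C7 and C8 bears a hydrogen and no other substituent. The ester group stands one atom away: its oxygen sits on the ring carbon next to C1, while the ring neighbour of C7 is a methylene. The two carbon-nitrogen bonds therefore have different surroundings. Between C3 and C8 lies the carbon-carbon double bond.

The step drawn here, read from left to right, is a retro-Diels-Alder loss of dinitrogen from the bridged adduct of an azine and an alkene or allene.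

The drawing also gives the bookkeeping. C7-N2 breaks and N6-C1 breaks. C7-C8 rises to a double bond, C1-C3 rises to a double bond, and C3-C8 drops to a single bond. N2-N6 rises to a triple bond. What remains is `CC(=O)O[C@H]1C=CC=CC1`, beside `N#N`.

A drawing carries no energy, so a sceptic turns to the calculation. The saddle point and the minima on both sides were optimised at B3LYP-D3(BJ)/def2-SVP in gas phase, and every other level here is a single point on those geometries. How high is the barrier at the level of the geometry? What do the other levels give for this same saddle point? How far does each number stand from the first?

Unless the sentence names something else, read every energy as electronic energy at B3LYP-D3(BJ)/def2-SVP in the gas phase and every barrier as measured from the reactant at its lowest located minimum.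

Start with the geometry's own level: the step has a barrier of 6.0 kcal/mol above the reactant at its lowest located minimum, in electronic energy at B3LYP-D3(BJ)/def2-SVP in the gas phase. Three of the single points share one basis set. The first of them gives the step a barrier of 5.3 kcal/mol above the reactant at its lowest located minimum, in electronic energy at B3LYP/6-31G(d)//B3LYP-D3(BJ)/def2-SVP in the gas phase. The second, which carries the dispersion term, gives a barrier of 5.6 kcal/mol above the reactant at its lowest located minimum, in electronic energy at B3LYP-D3(BJ)/6-31G(d)//B3LYP-D3(BJ)/def2-SVP in the gas phase. The third, from another functional, gives a barrier of 9.0 kcal/mol above the reactant at its lowest located minimum, in electronic energy at M06-2X/6-31G(d)//B3LYP-D3(BJ)/def2-SVP in the gas phase. The remaining level has a functional and a basis set of its own, and with it the step has a barrier of 8.6 kcal/mol above the reactant at its lowest located minimum, in electronic energy at PBE0-D3(BJ)/def2-TZVP//B3LYP-D3(BJ)/def2-SVP in the gas phase.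

What does each level say of the two ends of the step? The geometry's own level yields a reaction energy that comes to -35.7 kcal/mol between the separate, relaxed molecules of the two sides, in electronic energy at B3LYP-D3(BJ)/def2-SVP in the gas phase. From the first single point on the shared basis set comes a reaction energy that comes to -39.1 kcal/mol between the separate, relaxed molecules of the two sides, in electronic energy at B3LYP/6-31G(d)//B3LYP-D3(BJ)/def2-SVP in the gas phase. The second yields a reaction energy that comes to -34.0 kcal/mol between the separate, relaxed molecules of the two sides, in electronic energy at B3LYP-D3(BJ)/6-31G(d)//B3LYP-D3(BJ)/def2-SVP in the gas phase. The third yields a reaction energy that comes to -34.0 kcal/mol between the separate, relaxed molecules of the two sides, in electronic energy at M06-2X/6-31G(d)//B3LYP-D3(BJ)/def2-SVP in the gas phase. The remaining level yields a reaction energy that comes to -31.5 kcal/mol between the separate, relaxed molecules of the two sides, in electronic energy at PBE0-D3(BJ)/def2-TZVP//B3LYP-D3(BJ)/def2-SVP in the gas phase.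

One question is left: how much does each single point shift the barrier from the geometry's own level? For the first single point, going from B3LYP-D3(BJ)/def2-SVP to B3LYP/6-31G(d)//B3LYP-D3(BJ)/def2-SVP, in electronic energy in the gas phase, moves the barrier, counted from the reactant at its lowest located minimum, by 0.7 kcal/mol: the two values count as about the same. For the second, going from B3LYP-D3(BJ)/def2-SVP to B3LYP-D3(BJ)/6-31G(d)//B3LYP-D3(BJ)/def2-SVP, in electronic energy in the gas phase, moves the barrier, counted from the reactant at its lowest located minimum, by 0.4 kcal/mol: the two values count as about the same. For the third, going from B3LYP-D3(BJ)/def2-SVP to M06-2X/6-31G(d)//B3LYP-D3(BJ)/def2-SVP, in electronic energy in the gas phase, raises the barrier, counted from the reactant at its lowest located minimum, by 3.0 kcal/mol. For the remaining level, going from B3LYP-D3(BJ)/def2-SVP to PBE0-D3(BJ)/def2-TZVP//B3LYP-D3(BJ)/def2-SVP, in electronic energy in the gas phase, raises the barrier, counted from the reactant at its lowest located minimum, by 2.6 kcal/mol. Outside that comparison, ωB97M-V/def2-TZVP, which benchmarks usually find more accurate, gives this step a reaction energy of -38.9 kcal/mol on the same geometries. ωB97M-V/def2-TZVP also gives this step a barrier of 9.4 kcal/mol, though there it is not clearly the better level.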